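`C/[N+:1]([CH2-:3])=[CH:10]/[C:9](C)=O.COB(OC)[C:6]#[CH:8]>>COB(OC)[C:6]1=[CH:8][CH2:3][N:1](C)[C@@H:10]1[C:9](C)=O`

`C/[N+:1]([CH2-:3])=[CH:10]/[C:9](C)=[O:7].Br[C:6]#[CH:8]>>C[N:1]1[CH2:3][CH:8]=[C:6](Br)[C@H:10]1[C:9](C)=[O:7]`

The two reactions shown share their class: either one, taken from left to right as drawn, is a 1,3-dipolar cycloaddition of an azomethine ylide to an alkyne.

Same in both members: the left-hand side holds one azomethine ylide. Its N1 carries a positive charge, a methyl group and the methylene end C3, which carries the negative charge, and N1 is double-bonded to C10, which bears an acetyl group through C9. The partner on the left is a terminal alkyne, C6 triply bonded to C8, with a hydrogen on C8. The right-hand side of each reaction is one neutral molecule with a five-membered ring of N1, C3, C8, C6 and C10. That side has two bonds the left-hand side lacks: C10-C6 forms, and C3-C8 forms. C6-C8, triple on the left, is a double bond on the right, and the double bond between N1 and C10 is a single bond there. The formal charges on N1 and C3 are gone. The one group changed is the substituent on C6: the dimethoxyboryl member has the dimethoxyboryl group there, the bromo member the bromo group. On the left it sits on the alkyne carbon C6, on the right on the ring carbon C6. On both sides that is directly on an atom whose bonds change.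

For both members the reaction energy is taken between the separate, relaxed molecules of the two sides, right-hand side less left-hand side; two reaction energies within 1.0 kcal/mol of each other are too close to call; otherwise the more negative one is named as the lower; the reaction energies compared come from the single level B3LYP-D3(BJ)/def2-SVP, for the gas phase; the structures of reactants and products were optimised once, at B3LYP-D3(BJ)/def2-SVP, and their harmonic frequencies come from that level too; each free energy is that of ideal gases at 1 atm and 298.15 K; where two molecules become one, the free motion of two is traded for vibration in one, and the entropy so lost puts the reaction energy in free energy above the electronic one.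

Taken in electronic energy, the reaction energy is -63.9 kcal/mol in the dimethoxyboryl member's case and -75.0 kcal/mol in the bromo member's, so that the bromo member lies 11.1 kcal/mol lower.

The dimethoxyboryl member's reaction energy in free energy amounts to -46.0 kcal/mol, the bromo member's to -59.7 kcal/mol; the two differ by 13.7 kcal/mol, with the bromo member the lower.

Subtracting the dimethoxyboryl member's reaction energy from the bromo member's gives the energy of a formal exchange: the bromo member's reaction forwards, the dimethoxyboryl member's backwards.

On going from electronic energy to free energy the reaction energy of the dimethoxyboryl member shifts by +17.9 kcal/mol, the one of the bromo member by +15.3 kcal/mol; the difference reads -11.1 kcal/mol in electronic energy and -13.7 kcal/mol in free energy and so changes by 2.6 kcal/mol.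

From 374 reactions of this class 545 pairs were formed and counted: signs aside, the median is 17.7 kcal/mol for a reaction energy's shift and 0.7 kcal/mol for a difference's change, and 1.6 kcal/mol bounds the change in eight pairs out of ten; a lower member is named in electronic energy in 468 pairs; in free energy that member stays lower in 429, gives way in none, and the call is too close in 39; this pair is part of that count.

For a pair of the class that was not counted, no correction is applied: the difference in electronic energy is taken over in free energy, and eight times out of ten that misses by 1.6 kcal/mol or less; in 429 of the 468 ranked pairs the lower member stays the same; one reaction energy alone shifts by 17.7 kcal/mol in the median, at least double the 0.7 kcal/mol of a difference; whether the harmonic treatment is right in itself, these counts do not say.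

This pair's own difference changes by 2.6 kcal/mol between the two settings, outside the rule's 1.6 kcal/mol; and the bromo member keeps the lower reaction energy from electronic energy to free energy.

How often such an estimate holds was counted on some computed cases of the class; for further cases it may hold less often.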